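`O=[N+]([O-])/[CH:8]=[CH:1]/[CH:7]=[CH2:9].C[N:2]=[O:3]`

Let us start with the ring of atoms in which the bonds change: C8, C1, C7, C9, O3 and N2. At the saddle point these six reacting atoms form one ring, and the approach is endo. The carbon chain comes from `O=[N+]([O-])/[CH:8]=[CH:1]/[CH:7]=[CH2:9]`, where the nitro group stands on C8 and C9 is the methylene end. The other partner is `C[N:2]=[O:3]`, with a methyl group on N2.

We read the changes off the drawn structures. C8-N2 forms and C9-O3 forms. C8-C1 drops to a single bond, C7-C9 drops to a single bond, and C1-C7 rises to a double bond. N2-O3 drops to a single bond as well. What we end with is `C[N:2]1[C@H:8]([N+](=O)[O-])[CH:1]=[CH:7][CH2:9][O:3]1`, a ring in which nitrogen and oxygen are neighbours and C8 carries both the nitro group and the new link to nitrogen.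

Now we need energies, and a convention for them: the level is B3LYP-D3(BJ)/def2-SVP in the gas phase and the energies are given in electronic energy, unless something else is named; a barrier is counted from the separated molecules. How high is the saddle point at the level that found the geometries? The optimisation comes with a 4.7 kcal/mol barrier in electronic energy above the separated molecules at B3LYP-D3(BJ)/def2-SVP in the gas phase. And where does the product lie? There we have a -35.8 kcal/mol reaction energy in electronic energy between the separate, relaxed molecules of the two sides at B3LYP-D3(BJ)/def2-SVP in the gas phase.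

From here on we optimise nothing anew: the saddle point and the minima on both sides stay as they are. What do the remaining names on our board make of the same barrier?

We begin with a pair of one name. We write up a 3.5 kcal/mol barrier in electronic energy above the separated molecules at PBE0-D3(BJ)/def2-SVP//B3LYP-D3(BJ)/def2-SVP in the gas phase, and going from B3LYP-D3(BJ)/def2-SVP to PBE0-D3(BJ)/def2-SVP//B3LYP-D3(BJ)/def2-SVP, in electronic energy in the gas phase, lowers the barrier, counted from the separated molecules, by 1.2 kcal/mol. Its reaction energy enters the board as a -43.1 kcal/mol reaction energy in electronic energy between the separate, relaxed molecules of the two sides at PBE0-D3(BJ)/def2-SVP//B3LYP-D3(BJ)/def2-SVP in the gas phase. Beside it we put an 8.0 kcal/mol barrier in electronic energy above the separated molecules at PBE0-D3(BJ)/def2-TZVP//B3LYP-D3(BJ)/def2-SVP in the gas phase. Against our starting point, going from B3LYP-D3(BJ)/def2-SVP to PBE0-D3(BJ)/def2-TZVP//B3LYP-D3(BJ)/def2-SVP, in electronic energy in the gas phase, raises the barrier, counted from the separated molecules, by 3.3 kcal/mol. For the product side we note a -36.1 kcal/mol reaction energy in electronic energy between the separate, relaxed molecules of the two sides at PBE0-D3(BJ)/def2-TZVP//B3LYP-D3(BJ)/def2-SVP in the gas phase.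

Next on the board is another pair of one name. Here the calculation yields a 9.5 kcal/mol barrier in electronic energy above the separated molecules at ωB97X-D/def2-SVP//B3LYP-D3(BJ)/def2-SVP in the gas phase, and going from B3LYP-D3(BJ)/def2-SVP to ωB97X-D/def2-SVP//B3LYP-D3(BJ)/def2-SVP, in electronic energy in the gas phase, raises the barrier, counted from the separated molecules, by 4.8 kcal/mol. Its companion has a 12.4 kcal/mol barrier in electronic energy above the separated molecules at ωB97X-D/6-311+G(d,p)//B3LYP-D3(BJ)/def2-SVP in the gas phase, and going from B3LYP-D3(BJ)/def2-SVP to ωB97X-D/6-311+G(d,p)//B3LYP-D3(BJ)/def2-SVP, in electronic energy in the gas phase, raises the barrier, counted from the separated molecules, by 7.7 kcal/mol. The two reaction energies here are a -40.8 kcal/mol reaction energy in electronic energy between the separate, relaxed molecules of the two sides at ωB97X-D/def2-SVP//B3LYP-D3(BJ)/def2-SVP in the gas phase and a -34.2 kcal/mol reaction energy in electronic energy between the separate, relaxed molecules of the two sides at ωB97X-D/6-311+G(d,p)//B3LYP-D3(BJ)/def2-SVP in the gas phase.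

One name remains. For the product it has a -34.9 kcal/mol reaction energy in electronic energy between the separate, relaxed molecules of the two sides at ωB97M-V/def2-TZVP//B3LYP-D3(BJ)/def2-SVP in the gas phase. For the saddle point we write a 14.6 kcal/mol barrier in electronic energy above the separated molecules at ωB97M-V/def2-TZVP//B3LYP-D3(BJ)/def2-SVP in the gas phase, and going from B3LYP-D3(BJ)/def2-SVP to ωB97M-V/def2-TZVP//B3LYP-D3(BJ)/def2-SVP, in electronic energy in the gas phase, raises the barrier, counted from the separated molecules, by 10.0 kcal/mol.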